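The bonds to be made and broken can be read from the reaction as drawn, `C[Si](C)(C)C[C:3]#[N+:5][N-:8]/[CH:2]=[N:4]/C>>C[Si](C)(C)C[c:3]1[n:4](C)[cH:2][n:8][n:5]1`: C3-N4 has to be made, and no bond between the labelled atoms breaks outright. As drawn, from left to right, this step is a ring closure of an N-imidoyl nitrile imine to a 4H-1,2,4-triazole.

The reactant `C/[N:4]=[CH:2]/[N-:8][N+:5]#[C:3]C[Si](C)(C)C` is an open chain running C3, N5, N8, C2, N4. C3 carries a trimethylsilylmethyl group, a methylene linking it to a silicon atom with three methyl groups, and it is joined by a triple bond to N5. N5 bears the formal positive charge and its neighbour N8 the formal negative charge. N8 is singly bonded to C2, a carbon with one hydrogen, and C2 is doubly bonded to N4, which bears a methyl group. The two ends of the chain, C3 and N4, are the atoms to be joined. C3-N4 forms, C2-N4 drops to a single bond, N8-C2 rises to a double bond, and C3-N5 drops from a triple to a double bond. The product `C[n:4]1[cH:2][n:8][n:5][c:3]1C[Si](C)(C)C` is a neutral five-membered ring, in which N4 now bears three single bonds, to C3, to C2 and to its methyl group, and no atom carries a formal charge.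

In this class one molecule passes through the saddle point; its barriers here are measured from the reactant at its lowest located minimum, at B3LYP-D3(BJ)/def2-SVP, on that level's own geometries and harmonic frequencies, the gas ideal at 1 atm, 298.15 K. Zero-point energy, thermal enthalpy and entropy all change on the way up; the first two changes, and minus the temperature times the third, make the electronic barrier a free energy of activation. This step has an electronic barrier of 9.6 kcal/mol; in free energy it stands at 8.6 kcal/mol: a correction of -1.0 kcal/mol. 65 steps counted for the class: a median correction of +0.6 kcal/mol, four in five between 0.0 kcal/mol and +1.2 kcal/mol; this step's correction lies under that range. To estimate a further step of this class, add 0.6 kcal/mol to its electronic barrier and expect to be within 0.6 kcal/mol, as for at least four in five counted steps. The rule's answer for this step is 10.2 kcal/mol, the calculated barrier 8.6 kcal/mol; they part by 1.6 kcal/mol: outside the margin.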